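`COC(=O)[C:8](C)=[N+:4]=[N-:5].CCC[C:1]#[C:2]C`

C8 of `COC(=O)[C:8](C)=[N+:4]=[N-:5]` carries a methyl group and the ester group, and it is joined to N4, which is joined in turn to the terminal N5. In `CCC[C:1]#[C:2]C` the triple bond runs between C1, which bears a propyl group, and C2, which bears a methyl group. The two ends of the chain of C8, N4 and N5 can each meet one alkyne carbon. Which end meets which carbon?

There are two answers, and each closes a ring of five atoms out of C1, C2, C8, N4 and N5. Path 2 is drawn as `COC(=O)[C:8](C)=[N+:4]=[N-:5].CCC[C:1]#[C:2]C>>CCC[C:1]1=[C:2](C)[N:5]=[N:4][C@:8]1(C)C(=O)OC`: here C8-C1 and N5-C2 form. Path 1 is drawn as `COC(=O)[C:8](C)=[N+:4]=[N-:5].CCC[C:1]#[C:2]C>>CCC[C:1]1=[C:2](C)[C@:8](C)(C(=O)OC)[N:4]=[N:5]1`: here C8-C2 and N5-C1 form. In the product of path 2 the ring carbon next to C8 bears the propyl group, and in the product of path 1 it bears the methyl group. On either path C1-C2 goes from a triple to a double bond, C8-N4 drops to a single bond, and C8 ends up as a ring carbon with its methyl group and ester group still on it. The same two molecules meet on both paths, and only the turn of the alkyne separates them.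

Which turn should give the lower barrier? The forecaster reasoned that a propyl and a methyl group would donate to the triple bond to nearly the same degree. It thought that neither path would have a strong polarity match to exploit. The forecaster argued that the decision would rest on the groups around C8. The forecaster reasoned that a bond from C8 to the methyl-bearing C2 would keep these groups apart. In path 2 the propyl chain would have to sit against the methyl and ester groups on C8, while the slim N5 should tolerate the propyl neighbour easily. The forecaster expected that path 1 would have the lower barrier.

Here the level is ωB97M-V/def2-TZVP//B3LYP-D3(BJ)/def2-SVP in the gas phase, energies are told in electronic energy and a barrier is measured from the separated molecules, save where something else is named. On the two barriers, the blind forecast that path 1 would have the lower barrier does not hold: the barrier in electronic energy above the separated molecules at ωB97M-V/def2-TZVP//B3LYP-D3(BJ)/def2-SVP in the gas phase on path 2, 19.0 kcal/mol, and that on path 1, 19.6 kcal/mol, are about the same.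

What do the two transition states look like? In both, the reacting atoms form a ring of five atoms, and the carbonyl group on C8 is s-trans. Path 2 shows lengths of 2.29 Å for C8-C1 and 2.20 Å for N5-C2 at the transition state of path 2. Path 1 shows lengths of 2.31 Å for C8-C2 and 2.19 Å for N5-C1 at the transition state of path 1.

By bond order is meant the Wiberg bond order in the IAO basis, at B3LYP-D3(BJ)/def2-SVP. How far have the forming bonds come by the saddle point? The two paths are about the same in the mean share of their change in bond order that the two forming bonds have made and the synchronicity, all at the transition state. Within path 1, N5-C1 and C8-C2 are about equally far along at the transition state of path 1. As for the place of the saddle point on each path, the transition state is early in both paths.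

How wide is the gap between the two barriers? The barrier in electronic energy above the separated molecules at ωB97M-V/def2-TZVP//B3LYP-D3(BJ)/def2-SVP in the gas phase of path 1 and that of path 2 lie 0.6 kcal/mol apart, which counts as about the same. Path 2 and path 1 lie too close to name a winner.

What of the two products, which differ only in the positions of the propyl and methyl groups on the ring? The reaction energy in electronic energy between the separate, relaxed molecules of the two sides at ωB97M-V/def2-TZVP//B3LYP-D3(BJ)/def2-SVP in the gas phase on path 2, -50.6 kcal/mol, and that on path 1, -49.9 kcal/mol, are about the same.

The last question is how the comparison looks at the level of the geometries. The barrier in electronic energy above the separated molecules at B3LYP-D3(BJ)/def2-SVP in the gas phase on path 2, 14.6 kcal/mol, and that on path 1, 15.6 kcal/mol, are about the same.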